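`[BH3-:9][NH3+:1].C1COC([C:2](C2CC2)=[O:3])O1>>[BH2:9][NH2:1].C1COC([C@@H:2](C2CC2)[OH:3])O1`

`[BH3-:9][NH3+:1].c1coc([C:2](C2CC2)=[O:3])n1>>[BH2:9][NH2:1].c1coc([C@H:2](C2CC2)[OH:3])n1`

One class holds both reactions shown: taken from left to right as drawn, either one is a transfer of two hydrogens from an amine borane to a carbonyl group.

One group differs between the two ketones: the substituent on the carbonyl carbon C2 is a 1,3-dioxolan-2-yl group in the 1,3-dioxolan-2-yl member and an oxazol-2-yl group in the oxazol-2-yl member. The 1,3-dioxolan-2-yl group is a five-membered ring of three carbons and two oxygens, bound through the carbon between its two oxygens. The oxazol-2-yl group is a five-membered ring of three carbons, one oxygen and one nitrogen, bound through the carbon between its oxygen and its nitrogen. On the left-hand side of each member stand the amine borane, with B9 bonded to N1, and a ketone with that ring and a cyclopropyl ring on C2, which is double-bonded to O3. On the right-hand side stand the uncharged boron-nitrogen compound, with two hydrogens on B9 and two on N1, and a secondary alcohol. The new bonds are H1-O3 and H9-C2. The bonds H1-N1 and B9-H9 are lost. C2-O3 drops to a single bond, and the formal charges on B9 and N1 are gone. The changed group sits directly on C2 on both sides, an atom whose bonds change.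

Lower means more negative or less positive, and a lower member is named only where the two differ by more than 1.0 kcal/mol; the same structures, those optimised at B3LYP-D3(BJ)/def2-SVP, are used at both levels; gas phase and electronic energy are common to the four reaction energies; for both members the reaction energy is taken between the separate, relaxed molecules of the two sides, right-hand side less left-hand side.

The reaction energies at M06-2X/def2-TZVP are -25.2 kcal/mol (the 1,3-dioxolan-2-yl member) and -21.0 kcal/mol (the oxazol-2-yl member); the two differ by 4.2 kcal/mol, with the 1,3-dioxolan-2-yl member the lower.

At ωB97M-V/def2-TZVP the 1,3-dioxolan-2-yl member shows a reaction energy of -22.8 kcal/mol, the oxazol-2-yl member one of -19.4 kcal/mol: the 1,3-dioxolan-2-yl member is lower in reaction energy by 3.4 kcal/mol.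

The difference, the oxazol-2-yl member's reaction energy less the 1,3-dioxolan-2-yl member's, is what a formal exchange would cost or give: the oxazol-2-yl member's reaction forwards together with the 1,3-dioxolan-2-yl member's backwards.

The step from M06-2X/def2-TZVP to ωB97M-V/def2-TZVP changes the reaction energy of the 1,3-dioxolan-2-yl member by +2.4 kcal/mol and that of the oxazol-2-yl member by +1.6 kcal/mol; the difference reads +4.2 kcal/mol at M06-2X/def2-TZVP and +3.4 kcal/mol at ωB97M-V/def2-TZVP and so changes by 0.8 kcal/mol.

For this class the count runs over 271 pairs, which draw on 249 reactions: 0.1 kcal/mol is the median size of a difference's change, 2.3 kcal/mol that of a reaction energy's shift; in eight pairs out of ten the change is 0.3 kcal/mol or less; a lower member can be named at M06-2X/def2-TZVP in 196 pairs: at ωB97M-V/def2-TZVP the same member is lower in 191, the other in none, and the call is too close in 5; this pair was itself counted.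

In the case of one more pair from this class, no correction is applied: the difference at M06-2X/def2-TZVP is taken over at ωB97M-V/def2-TZVP, and eight times out of ten that misses by 0.3 kcal/mol or less; the ranking is kept in 191 of 196 ranked pairs; for a single reaction energy the median shift is 2.3 kcal/mol, two times the difference's 0.1 kcal/mol or more; agreement between the two settings is counted; the accuracy of either level is a separate matter.

For this pair the rule is off by 0.8 kcal/mol, a miss outside the 0.3 kcal/mol that covers eight pairs in ten; at M06-2X/def2-TZVP as at ωB97M-V/def2-TZVP, the lower reaction energy belongs to the 1,3-dioxolan-2-yl member.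

How often such an estimate holds was counted on some computed cases of the class; for further cases it may hold less often.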